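How high are the barriers when butadiene adds to cyclopropanecarbaldehyde, and which has the lower one, the exo path or the endo path?

Let us start with the drawings, before any energy comes in. The diene is `[CH2:2]=[CH:5][CH:9]=[CH2:1]`. Its four carbons carry nothing but hydrogens: C2 and C1 are the two methylene ends, and C5 and C9 are the inner carbons between them. The aldehyde is `C1CC1[CH:3]=[O:7]`. Its carbonyl carbon C3 bears one hydrogen and the cyclopropyl group, and its oxygen O7 bears nothing further. So the cyclopropyl group on C3 is the one substituent on any reacting atom. Keep an eye on that carbon.

Next, look at which bonds must change. C2-C3 forms and C1-O7 forms, and these two new bonds close a ring of six atoms: C3, C2, C5, C9, C1 and O7. C5-C9 rises to a double bond. C2-C5 drops to a single bond, C9-C1 drops to a single bond and C3-O7 drops to a single bond. Written out with its labels, the change is `[CH2:2]=[CH:5][CH:9]=[CH2:1].C1CC1[CH:3]=[O:7]>>C1CC1[C@H:3]1[CH2:2][CH:5]=[CH:9][CH2:1][O:7]1`.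

Now comes the fork. Both paths make and break exactly these bonds, so the bonds cannot tell them apart, and the paths go by their names, exo and endo. The exo path ends in `[CH:9]1=[CH:5][CH2:2][C@H:3](C2CC2)[O:7][CH2:1]1` and the endo path ends in `[CH:9]1=[CH:5][CH2:2][C@@H:3](C2CC2)[O:7][CH2:1]1`. The two drawings differ only at the stereocentre C3: they are mirror images, and the hand drawn is arbitrary, since each path gives both enantiomers.

What would one expect from the structures alone? The forecaster reasoned that the distinction would rest on the position of the cyclopropyl group on C3 relative to the diene. The forecaster pictured the ring of the endo arrangement over C5 and C9, close to the hydrogens on C2 and C5. The exo arrangement would turn the ring away from the diene and would leave the aldehyde hydrogen in that position. The forecaster thought that dispersion between ring and diene would offset part of the penalty of the endo form. The forecaster judged that the penalty would outweigh the dispersion gain. The forecaster expected that the exo path would have the lower barrier, and it guessed a figure for the gap between the two.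

For the energies that come now, the level is ωB97M-V/def2-TZVP//B3LYP-D3(BJ)/def2-SVP in the gas phase and the energies are given in electronic energy, unless something else is named; a barrier is counted from the separated molecules. On the order of the two barriers, the blind forecast that the exo path would have the lower barrier does not hold: the barrier in electronic energy above the separated molecules at ωB97M-V/def2-TZVP//B3LYP-D3(BJ)/def2-SVP in the gas phase on the exo path, 30.1 kcal/mol, is higher than that on the endo path, 29.0 kcal/mol. The blind forecast of 1.2 kcal/mol for the gap by which the exo path would lie below the other, both barriers taken in electronic energy above the separated molecules at ωB97M-V/def2-TZVP//B3LYP-D3(BJ)/def2-SVP in the gas phase, came out 2.3 kcal/mol too large.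

Put side by side in the calculation, the barrier in electronic energy above the separated molecules at ωB97M-V/def2-TZVP//B3LYP-D3(BJ)/def2-SVP in the gas phase of the exo path lies 1.1 kcal/mol above that of the endo path, and the endo path is favoured over the exo path, of the paths computed. Turning to the products, the reaction energy in electronic energy between the separate, relaxed molecules of the two sides at ωB97M-V/def2-TZVP//B3LYP-D3(BJ)/def2-SVP in the gas phase on the endo path, -24.1 kcal/mol, and that on the exo path, -24.1 kcal/mol, are about the same.

Now let us go to the transition states themselves, where the bonds are on their way. In both of them the reacting atoms form a ring of six atoms, one exo and the other endo. To compare how far the bonds have come, one definition is needed: the bond orders are of Wiberg's kind, in the IAO basis, at B3LYP-D3(BJ)/def2-SVP. On the position along each path, the transition state is central in both paths. The next thing to ask is how far the forming bonds C2-C3 and C1-O7 have come on each path. The two paths are about the same in the mean share of their change in bond order that the two forming bonds have made, the share of its change in bond order that C2-C3 has made, the share of its change in bond order that C1-O7 has made and the synchronicity, all at the transition state.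

For the reader who wants the barriers at the level of the geometries as well, the barrier in electronic energy above the separated molecules at B3LYP-D3(BJ)/def2-SVP in the gas phase on the endo path, 24.4 kcal/mol, and that on the exo path, 25.4 kcal/mol, are about the same.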